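`[CH:8]#[N+:2][O-:4].c1coc([C:3]#[N:6])n1>>c1coc(-[c:3]2[o:4][n:2][cH:8][n:6]2)n1`

`C=C[C:8]#[N+:2][O-:4].c1coc([C:3]#[N:6])n1>>C=C[c:8]1[n:2][o:4][c:3](-c2ncco2)[n:6]1`

Read from left to right, both reactions drawn here are of one class: each is a 1,3-dipolar cycloaddition of a nitrile oxide to a cyano group.

Both the hydrogen member and the vinyl member take the same cyano partner: an oxazole ring that carries a cyano group on its carbon between the ring oxygen and the ring nitrogen, with C3 as the cyano carbon and N6 as the cyano nitrogen. The oxazole ring stays attached to C3 and is drawn alike on either side of the arrow. The other partner in each reaction is a nitrile oxide, in which C8 is triply bonded to N2, and N2, formally positive, bears O4, formally negative. In each reaction two bonds form, C8-N6 and O4-C3. No bond breaks as drawn; C8-N2 and N6-C3, drawn triple in the reactants, are ring bonds in the product. The one group that is changed stands on C8: a hydrogen atom in the hydrogen member, a vinyl group in the vinyl member. C8 is an atom that gains a bond, C8-N6, and the changed group is attached directly to it. Each product is an oxadiazole, a five-membered ring running C3, O4, N2, C8, N6, with the oxazole ring on C3 and the changed group still on C8.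

Electronic energy and the level B3LYP-D3(BJ)/def2-SVP apply to every barrier here; the energies in both media rest on the geometries optimised in the gas phase; both members' barriers are counted from the separated molecules; which barrier is the lower is said only for gaps over 1.0 kcal/mol.

In the gas phase the calculation gives 12.6 kcal/mol for the hydrogen member and 9.1 kcal/mol for the vinyl member: the vinyl member has the lower barrier, by 3.5 kcal/mol.

In a conductor-like polarizable continuum model of acetonitrile the barrier is 15.3 kcal/mol for the hydrogen member and 11.8 kcal/mol for the vinyl member; the gap is 3.5 kcal/mol, and the lower barrier is the vinyl member's.

The hydrogen member's barrier moves by +2.7 kcal/mol from the gas phase to the conductor-like model of acetonitrile, the vinyl member's by +2.7 kcal/mol; the gap, the vinyl member's barrier less the hydrogen member's, stays at -3.5 kcal/mol: unchanged to the tenth.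

Taking the counted pairs of the class together, 60 pairs of 45 reactions, the sizes of the moves have these medians: 4.0 kcal/mol for a barrier, 0.2 kcal/mol for a gap; for eight of ten gaps the move is 0.7 kcal/mol or less; among the 44 pairs with a called gap in the gas phase the order is the same in the conductor-like model of acetonitrile for 38, the other way round for none and too close to call for 6; this pair is one of those counted.

Turning to a further pair of the class, the gap in the conductor-like model of acetonitrile is estimated as the gap in the gas phase, plus or minus 0.7 kcal/mol in eight cases of ten; the barriers themselves move at least twice as far: 4.0 kcal/mol in the median against 0.2 kcal/mol; these numbers leave aside how near the continuum model comes to the truth.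

This pair's gap moves by 0.0 kcal/mol, within the allowance of 0.7 kcal/mol; and the order stands: the lower barrier is the vinyl member's in the gas phase and in the conductor-like model of acetonitrile.

How often such an estimate holds was counted on some computed cases of the class; for further cases it may hold less often.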